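What exactly is "the barrier" of this step, when I keep seeing several numbers for one saddle point?

Let us start from the drawing: `O=C1CC/[N+:8](=[CH:1]\c2ccc(Br)cc2)[N-:9]1.C[CH:4]=[O:7]>>C[C@@H:4]1[C@@H:1](c2ccc(Br)cc2)[N:8]2CCC(=O)[N:9]2[O:7]1`. C1 carries a hydrogen and a bromophenyl group and stands double-bonded to N8, which bears the formal positive charge. N8 and its neighbour N9, which bears the formal negative charge, both sit in one ring, and N9 is bonded to that ring's carbonyl carbon. On the partner, C4 carries a methyl group and a hydrogen and is double-bonded to O7. Two bonds form, C1-C4 and N9-O7. C1-N8 drops to a single bond, and C4-O7 drops to a single bond.

The step drawn here, read from left to right, is a 1,3-dipolar cycloaddition of an azomethine imine to a carbonyl group. This way round is one of two ways in which these two partners could add; calculation alone does not settle which way such partners take in an experiment.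

Your question now splits into three. How high is the saddle point of this exo path, from where is it counted, and how far does the number move when the method or the surroundings change?

Here the level is ωB97M-V/def2-TZVP//B3LYP-D3(BJ)/def2-SVP in the gas phase, energies are told in electronic energy and a barrier is measured from the separated molecules, save where something else is named. On that convention the step has a barrier of 20.1 kcal/mol above the separated molecules, in electronic energy at ωB97M-V/def2-TZVP//B3LYP-D3(BJ)/def2-SVP in the gas phase.

Now the starting point. The same saddle point also has a barrier of 29.5 kcal/mol above the complex of the two partners, in electronic energy at ωB97M-V/def2-TZVP//B3LYP-D3(BJ)/def2-SVP in the gas phase. Let us put the two zeros side by side at the level of the geometries. Counted from the complex of the two partners the barrier in electronic energy at B3LYP-D3(BJ)/def2-SVP in the gas phase is 11.1 kcal/mol higher than counted from the separated molecules. The depth of the complex is no sharp number here: in a double-zeta basis close partners borrow each other's basis functions, and that lowers both the complex and the transition state by a few kcal/mol against the separated molecules.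

Next comes the method. Across the methods on hand, with the saddle point and the minima on both sides kept as optimised at B3LYP-D3(BJ)/def2-SVP, the barrier in electronic energy above the separated molecules in the gas phase comes to 20.2 kcal/mol at B3LYP-D3(BJ)/def2-SVP, 26.6 kcal/mol at B3LYP/6-31G(d), 20.9 kcal/mol at PBE0-D3(BJ)/def2-TZVP, 22.8 kcal/mol at ωB97X-D/def2-TZVP and 20.1 kcal/mol at ωB97M-V/def2-TZVP. Each alternative can also be read as a shift from the level of the geometries. For the first of them, set against B3LYP-D3(BJ)/def2-SVP, B3LYP/6-31G(d)//B3LYP-D3(BJ)/def2-SVP raises the barrier, counted from the separated molecules, by 6.4 kcal/mol; both barriers are in electronic energy in the gas phase. For the second, set against B3LYP-D3(BJ)/def2-SVP, PBE0-D3(BJ)/def2-TZVP//B3LYP-D3(BJ)/def2-SVP moves the barrier, counted from the separated molecules, by 0.7 kcal/mol: the two values count as about the same; both barriers are in electronic energy in the gas phase. For the third, set against B3LYP-D3(BJ)/def2-SVP, ωB97X-D/def2-TZVP//B3LYP-D3(BJ)/def2-SVP raises the barrier, counted from the separated molecules, by 2.6 kcal/mol; both barriers are in electronic energy in the gas phase.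

The surroundings come last, with two solvents and two continuum models for each. In the first solvent, the barrier, counted from the separated molecules, rises by 2.4 kcal/mol on the way from the gas phase into a conductor-like polarizable continuum model of toluene, at B3LYP-D3(BJ)/def2-SVP, in electronic energy. With the other model of that solvent, the barrier, counted from the separated molecules, rises by 2.8 kcal/mol on the way from the gas phase into the SMD (solvation model based on density) continuum model of toluene, at B3LYP-D3(BJ)/def2-SVP, in electronic energy. In the second solvent, the barrier, counted from the separated molecules, rises by 4.6 kcal/mol on the way from the gas phase into a conductor-like polarizable continuum model of acetonitrile, at B3LYP-D3(BJ)/def2-SVP, in electronic energy. With its other model, the barrier, counted from the separated molecules, rises by 4.2 kcal/mol on the way from the gas phase into the SMD (solvation model based on density) continuum model of acetonitrile, at B3LYP-D3(BJ)/def2-SVP, in electronic energy.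

Where does the step lead? The step has a reaction energy that comes to 17.2 kcal/mol between the minima at the two ends of the path, in electronic energy at ωB97M-V/def2-TZVP//B3LYP-D3(BJ)/def2-SVP in the gas phase. It also has a reaction energy that comes to 27.3 kcal/mol between the minima at the two ends of the path, in electronic energy at B3LYP-D3(BJ)/def2-SVP in the gas phase.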